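For the addition of ethene to methacrylonitrile, `N#C[C:5](=[CH2:1])[CH3:4].[CH2:3]=[CH2:9]>>N#C[C:5]([CH2:1][CH2:9][CH3:3])=[CH2:4]`, how high is the barrier, and what kind of transition state does the reaction have? The answer is wanted in the following convention. The RGD1 data set gives the saddle point and the energies: electronic energies at B3LYP-D3/TZVP in the gas phase, each side as the set optimised it, each molecule on its own. Ours, on the set's geometries, are the bond orders (Wiberg, IAO basis) and the IAO charges, at B3LYP-D3(BJ)/def2-SVP. The set assigned the saddle point to this reaction with a trained classifier, and it reports no path followed from it at a DFT level.

The solution begins with the drawn structures. In `N#C[C:5](=[CH2:1])[CH3:4]` the carbon C5 bears the cyano group, the methylene C1 by a double bond, and the methyl carbon C4, which holds H4. The partner `[CH2:3]=[CH2:9]` is a plain alkene. In the product `N#C[C:5]([CH2:1][CH2:9][CH3:3])=[CH2:4]` C1 is bonded to C9, the former H4 stands on C3, and the double bond lies between C5 and C4. Two bonds form, C1-C9 and C3-H4, and one breaks, C4-H4. C1-C5 drops to a single bond, C9-C3 drops to a single bond, and C5-C4 rises to a double bond. The atoms C1, C5, C4, H4, C3 and C9 close a ring of six at the transition state.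

What does the single saddle point look like? The optimised structure has lengths of 1.51 Å for C3-H4 and 2.02 Å for C1-C9 and 1.28 Å for C4-H4 at the transition state. How far has each of the three bonds changed there? In terms of bond order, C1-C9 has made 52% of its change in bond order, C3-H4 has made 37% of its change in bond order, and C4-H4 has made 39% of its change in bond order. For the two new bonds side by side, the bond order of C1-C9 at the transition state, 0.52, is larger than that of C3-H4, 0.36. Where does that place the saddle point as a whole? Here on average the three forming and breaking bonds stand at 43% of their change in bond order at the transition state, and the saddle point is central.

How high is the climb? The computed result is a 29.6 kcal/mol barrier above the separate reactants. What does the product side return? The calculation finds a -23.0 kcal/mol reaction energy. For the back reaction there is a reverse barrier above the product that comes to 52.6 kcal/mol.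

Answer: a barrier of 29.6 kcal/mol above the separate reactants at B3LYP-D3/TZVP; a central transition state.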